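`COC(=O)[CH:4]=[N+:3]=[N-:9].CCO[C:2]#[CH:8]`

The bonds to make are C4-C8 and N9-C2, as the drawing shows: `COC(=O)[CH:4]=[N+:3]=[N-:9].CCO[C:2]#[CH:8]>>CCO[C:2]1=[CH:8][C@@H:4](C(=O)OC)[N:3]=[N:9]1`. No bond has to be cut outright, but C4-N3 drops to a single bond, and the triple bond C8-C2 ends up as a double bond. The step drawn here, read from left to right, is a 1,3-dipolar cycloaddition of a diazo compound to an alkyne.

Reading this as someone who makes such rings, I start with what sits where. C4 carries the ester group and one hydrogen, N3 is the middle nitrogen, and N9 is the end nitrogen of the diazo unit. On the alkyne, C2 carries the ethoxy group and C8 carries a hydrogen. C4 has to reach C8 and N9 has to reach C2, so the product is a ring of five atoms: C2, C8, C4, N3 and N9. The ester group stays on C4, and the ethoxy group stays on C2.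

The calculation locates a saddle point for this step, where the reacting atoms form a ring of five atoms and the carbonyl group on C4 is s-trans. That saddle point and the minima on both sides were optimised at B3LYP-D3(BJ)/def2-SVP, and every other level here is a single point on those structures. For the energies, the level is B3LYP-D3(BJ)/def2-SVP in the gas phase, the energies are given in electronic energy and a barrier is counted from the separated molecules, unless something else is named.

How high is the climb to that saddle point, and what does the whole step release? At the level of the structures themselves, the climb comes out as a 15.4 kcal/mol barrier at B3LYP-D3(BJ)/def2-SVP in the gas phase, in electronic energy, above the separated molecules. The whole step carries a -54.7 kcal/mol reaction energy at B3LYP-D3(BJ)/def2-SVP in the gas phase, in electronic energy, between the separate, relaxed molecules of the two sides.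

A barrier always belongs to a level, so what does each other level give for these same structures, and which way does each shift go?

The first single point gives a 21.0 kcal/mol barrier at B3LYP/6-31G(d)//B3LYP-D3(BJ)/def2-SVP in the gas phase, in electronic energy, above the separated molecules. The step there has a -52.8 kcal/mol reaction energy at B3LYP/6-31G(d)//B3LYP-D3(BJ)/def2-SVP in the gas phase, in electronic energy, between the separate, relaxed molecules of the two sides. Set against B3LYP-D3(BJ)/def2-SVP, B3LYP/6-31G(d)//B3LYP-D3(BJ)/def2-SVP raises the barrier, counted from the separated molecules, by 5.6 kcal/mol; both barriers are in electronic energy in the gas phase.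

The second single point gives a 20.3 kcal/mol barrier at ωB97M-V/def2-TZVP//B3LYP-D3(BJ)/def2-SVP in the gas phase, in electronic energy, above the separated molecules. The step there has a -57.1 kcal/mol reaction energy at ωB97M-V/def2-TZVP//B3LYP-D3(BJ)/def2-SVP in the gas phase, in electronic energy, between the separate, relaxed molecules of the two sides. Set against B3LYP-D3(BJ)/def2-SVP, ωB97M-V/def2-TZVP//B3LYP-D3(BJ)/def2-SVP raises the barrier, counted from the separated molecules, by 4.9 kcal/mol; both barriers are in electronic energy in the gas phase.

The third single point gives a 22.7 kcal/mol barrier at ωB97X-D/def2-TZVP//B3LYP-D3(BJ)/def2-SVP in the gas phase, in electronic energy, above the separated molecules. The step there has a -54.9 kcal/mol reaction energy at ωB97X-D/def2-TZVP//B3LYP-D3(BJ)/def2-SVP in the gas phase, in electronic energy, between the separate, relaxed molecules of the two sides. Set against B3LYP-D3(BJ)/def2-SVP, ωB97X-D/def2-TZVP//B3LYP-D3(BJ)/def2-SVP raises the barrier, counted from the separated molecules, by 7.3 kcal/mol; both barriers are in electronic energy in the gas phase.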